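In `FC(F)[c:7]1nc[cH:6][n:4][n:5]1.O=[N+]([O-])c1cccc([C:2]#[CH:9])c1>>O=[N+]([O-])c1cccc(-[c:2]2[cH:6]cn[c:7](C(F)F)[cH:9]2)c1.[N:4]#[N:5]`, the bonds to account for are C7-C9 and C6-C2, which form, and C7-N5 and N4-C6, which break. The step drawn here, read from left to right, is a Diels-Alder reaction of a triazine or pyridazine with an alkyne in which dinitrogen leaves in the same kinetic step. From the saddle point the path followed at this level leads down to the aromatic ring and dinitrogen and passes the bicyclic adduct's geometry without stopping at a minimum.

Now the structures, for my own reference. Partner A is `FC(F)[c:7]1nc[cH:6][n:4][n:5]1`, which bears N4, N5, C6 and C7, and partner B is `[CH:9]#[C:2]c1cccc([N+](=O)[O-])c1`, which bears C2 and C9. Partner A is a six-membered ring with three nitrogen atoms. C7 carries the difluoromethyl group and sits next to N5, and C6 carries a hydrogen and sits next to N4. N4 and N5 are neighbours in the ring, and that pair leaves as dinitrogen. In partner B, C9 is the alkyne end with its hydrogen, and C2 carries the nitrophenyl ring. Each new bond therefore joins a different pair of ends. Open questions: what do the four bonds look like at the saddle point? Do the two new bonds keep pace with each other? Does the ring begin to open while they form? Which partner gives electrons, and how high is the climb?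

Partner A starts with C7-N5 measuring 1.33 Å at the reactant end of the path and N4-C6 measuring 1.33 Å. The optimised saddle point has C7-C9 at 2.05 Å and C6-C2 at 2.31 Å and C7-N5 at 1.39 Å and N4-C6 at 1.37 Å at the transition state. Note for later: by bond order is meant the Wiberg bond order in the IAO basis, by charge the IAO charge, at B3LYP-D3(BJ)/def2-SVP. How far has each bond come? The bond order of C7-C9 at the transition state, 0.40, is larger than that of C6-C2, 0.27. On the forming side, C7-C9 has made 28% of its change in bond order at the transition state, and C6-C2 has made 19% of its change in bond order. On the breaking side, C7-N5 has made 18% of its change in bond order, and N4-C6 has made 13% of its change in bond order. Across the whole set, the four forming and breaking bonds have made 20% of their change in bond order on average, and the saddle point is early. The step has a synchronicity of 0.85 at the transition state. The path runs in two stages through a single transition state, with no minimum between them. For the sequence, along the path C7-C9 changes before C7-N5, and along the path C6-C2 changes before N4-C6.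

Which way does charge move? Partner B has given up 0.07 e of charge at the transition state, and partner A has taken up 0.07 e of charge at the transition state.

Now the energy. What follows is electronic energy at B3LYP-D3(BJ)/def2-TZVP on geometries from B3LYP-D3(BJ)/def2-SVP in the gas phase, with each barrier counted from the separated molecules, wherever nothing else is named. The calculation gives a barrier that comes to 21.5 kcal/mol above the separated molecules, in electronic energy at B3LYP-D3(BJ)/def2-TZVP//B3LYP-D3(BJ)/def2-SVP in the gas phase. What does it cost to bend each partner into shape? The electronic distortion energy of partner A at B3LYP-D3(BJ)/def2-SVP in the gas phase, 23.3 kcal/mol, is larger than that of partner B, 12.0 kcal/mol. The 23.3 kcal/mol of electronic energy to distort partner A, the 12.0 kcal/mol of electronic energy to distort partner B and the electronic interaction energy of -18.1 kcal/mol between them add up to the barrier of 17.2 kcal/mol in electronic energy above the separated molecules at B3LYP-D3(BJ)/def2-SVP in the gas phase. Where does the step end? It ends with a reaction energy of -101.1 kcal/mol between the separate, relaxed molecules of the two sides, in electronic energy at B3LYP-D3(BJ)/def2-TZVP//B3LYP-D3(BJ)/def2-SVP in the gas phase.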